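`COCc1cc[c:3]([O:6]/[C:9](C(F)(F)F)=[N:7]/C)cc1>>COCc1cc[c:3]([N:7](C)[C:9](C(F)(F)F)=[O:6])cc1`

`C/[N:7]=[C:9](\C(F)(F)F)[O:6][c:3]1ccc([N+](=O)[O-])cc1>>C[N:7]([C:9](C(F)(F)F)=[O:6])[c:3]1ccc([N+](=O)[O-])cc1`

The two reactions drawn here belong to one class: read from left to right, each is a Chapman rearrangement.

Both reactions start from the same core. A benzene ring carries an oxygen, O6, on ring carbon C3. O6 is bonded to C9, which holds a trifluoromethyl group and is double-bonded to N7, and N7 carries a methyl group. Each reactant is therefore an aryl imidate.

The methoxymethyl member and the nitro member share their bond changes. A new C3-N7 bond forms and the C3-O6 bond breaks, passing the ring from oxygen to nitrogen. Within the chain, O6-C9 rises to a double bond and C9-N7 drops to a single bond. The methyl group stays on N7 and the trifluoromethyl group stays on C9.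

One group on the ring is changed. The methoxymethyl member has a methylene carbon bonded to the ring, and that methylene carries a methoxy group. The nitro member has a nitro group bonded to the ring through its nitrogen. In each case the group sits para to C3, on the ring carbon straight across from it. That is further off than the atoms that gain or lose a bond and their direct neighbours.

Each product is a tertiary amide, a trifluoroacetamide. C9 is its carbonyl carbon and O6 its carbonyl oxygen, while N7 carries the methyl group, C9 and the para-substituted ring.

One set of geometries, from the gas phase, serves both media; all barriers here are electronic energies from one level, B3LYP-D3(BJ)/def2-SVP; which barrier is the lower is said only for gaps over 1.0 kcal/mol; both members' barriers are counted from the reactant at its lowest located minimum.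

In the gas phase the calculation gives 43.8 kcal/mol for the methoxymethyl member and 40.5 kcal/mol for the nitro member: the nitro member has the lower one, by 3.3 kcal/mol.

For the methoxymethyl member the barrier in a conductor-like polarizable continuum model of acetonitrile is 42.0 kcal/mol, for the nitro member it is 36.5 kcal/mol, a gap of 5.5 kcal/mol with the nitro member as the lower.

The barriers move by -1.8 kcal/mol for the methoxymethyl member and by -4.0 kcal/mol for the nitro member between the gas phase and the conductor-like model of acetonitrile; the gap between the two, counted as the nitro member's barrier less the methoxymethyl member's, changes from -3.3 kcal/mol to -5.5 kcal/mol, by 2.2 kcal/mol.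

For the 178 pairs counted in this class, which 132 reactions make up, a barrier's move has a median size of 2.1 kcal/mol, a gap's move one of 0.7 kcal/mol, and eight of ten gaps move by no more than 1.6 kcal/mol; counted over the 99 pairs whose gap is called in the gas phase: the same order in the conductor-like model of acetonitrile in 77, the other order in none, too close to call in 22; this pair is among those counted.

Should a further pair of this class come up, the gap in the gas phase stands for the gap in the conductor-like model of acetonitrile, give or take 1.6 kcal/mol in eight cases of ten; the barriers themselves move at least twice as far: 2.1 kcal/mol in the median against 0.7 kcal/mol; how true the continuum model is lies outside these numbers.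

This pair's own move of the gap, 2.2 kcal/mol, lies beyond the 1.6 kcal/mol of eight in ten; the pair's order holds: the nitro member has the lower barrier in the gas phase and in the conductor-like model of acetonitrile.

How often such an estimate holds was counted on some computed cases of the class; for further cases it may hold less often.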